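In the step as drawn, `[H]/N=[CH:8]/[CH:3](C)[C:1](N)=O>>C[CH:3]=[C:8]=N.N[CH:1]=O`, a methyl group sits on C3, the amide carbon C1 stands on one side of C3, and the imine carbon C8, which bears H8, stands on the other. What changes in this step is this: a carbon-hydrogen bond forms, a carbon-carbon bond breaks, a carbon-hydrogen bond breaks and a carbon-carbon single bond becomes a double bond; the class of this step holds steps that start from one molecule, taken from two public data sets and computed anew, that share one pattern of such changes with it. The class takes in which changing bonds share an atom and leaves out all else in a structure; in size the members go up to 10 non-hydrogen atoms. The reactant, `[H]/N=[CH:8]/[CH:3](C)[C:1](N)=O`, is a single open-chain molecule, an imine and a primary amide in one, with C3 as the carbon between the two functional groups. Beyond C3 and H8, C8 carries only the imine nitrogen, which has a hydrogen of its own. C1 carries the carbonyl oxygen and the amide nitrogen, and C3 has one hydrogen besides its methyl group. H8 is the atom that changes partner: C8-H8 breaks and C1-H8 forms. C3-C1 breaks in the same step, which cuts the one molecule into two. At the saddle point the reacting atoms C3, C8, H8 and C1 form a ring of four atoms. One product, `C[CH:3]=[C:8]=N`, is a ketenimine: C3-C8 rises to a double bond, and C8 now stands between two double bonds. The other, `N[CH:1]=O`, is formamide, in which C1 now bears the former H8 where C3 stood. On geometries from B3LYP-D3(BJ)/def2-SVP throughout: electronic energies in the gas phase, with barriers from the minimum at the reactant end of the path. From B3LYP/def2-SVP to B3LYP-D3(BJ)/def2-SVP this step's barrier goes from 92.8 kcal/mol to 93.1 kcal/mol: by +0.3 kcal/mol. Its class, 309 steps computed alike, has a median of -0.2 kcal/mol for that change, with eight of ten from -0.6 kcal/mol to +0.3 kcal/mol: this step lies at the upper edge of that span. In the median the class hardly moves, by -0.2 kcal/mol: what matters is the allowance; take the barrier at B3LYP/def2-SVP of a next step computed alike and add the median of its class; the barrier at B3LYP-D3(BJ)/def2-SVP should lie within 0.5 kcal/mol of that: in the class itself that held for eight of ten or more of the steps. For this step the sum of 92.8 kcal/mol and the median is 92.6 kcal/mol; the barrier at B3LYP-D3(BJ)/def2-SVP is 93.1 kcal/mol, 0.5 kcal/mol away, within the allowance; without the median the distance is 0.3 kcal/mol; for this one step adding the median widens the miss. This step is itself among the 309 steps counted.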